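Groups at the reacting atoms in `C[S@:6](=O)[O:9][CH2:4][C:3]#[C:1]c1ccccc1>>C[S@:6](=O)(=[O:9])[C:1](c1ccccc1)=[C:3]=[CH2:4]`, as drawn: a phenyl ring on C1, two hydrogens on C4, and on S6 a methyl group and a doubly bonded oxygen.

The step drawn here, read from left to right, is a [2,3] rearrangement of a propargyl sulfinate to an allenyl sulfone.

In the reactant S6 is singly bonded to O9, O9 to the methylene carbon C4, and C4 to C3, with a triple bond between C3 and C1. In the product S6 is a sulfone sulfur with two doubly bonded oxygens, and it is bonded directly to C1. C1, C3 and C4 make up the allene, with C3 in the middle and C4 as a methylene end. Note to self on the bonds: C1-S6 forms and C4-O9 breaks. C1-C3 drops to a double bond, C3-C4 rises to a double bond, and O9-S6 rises to a double bond. At the saddle point the reacting atoms C1, C3, C4, O9 and S6 form a ring of five atoms.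

Each barrier stands above the reactant at its lowest located minimum; the barriers told here are electronic energies, all at B3LYP-D3(BJ)/def2-SVP; no structure was relaxed in a solvent model: each such model acts on the gas-phase geometries as they are. The barrier of this step is 34.0 kcal/mol in the gas phase, 32.7 kcal/mol in a conductor-like polarizable continuum model of toluene, a shift of -1.3 kcal/mol with the change of medium. Among the steps counted for the class, 79 in all, eight of ten shifts lie from -1.6 kcal/mol to -0.7 kcal/mol, around a median of -1.0 kcal/mol; this step, itself counted, lies within that span. Where a further step of this class comes in, the class's rule gives that step's barrier in the conductor-like model of toluene as the one in the gas phase less 1.0 kcal/mol; the margin on that is 0.6 kcal/mol (so far does the span reach from its median); no error of a continuum model is in that margin, only the spread of the shift; the margin of this class is larger than half of its median shift (0.6 kcal/mol against 1.0 kcal/mol): in eight of ten counted steps the barrier shifts the same way, by -1.6 kcal/mol at one end and -0.7 kcal/mol at the other. On the present step 34.0 kcal/mol less 1.0 kcal/mol comes out at 33.0 kcal/mol; in the conductor-like model of toluene the calculation finds 32.7 kcal/mol; the gap, 0.3 kcal/mol, lies inside the margin; without the 1.0 kcal/mol of the rule the gap is 1.3 kcal/mol. A basis as small as def2-SVP describes oxidised sulfur poorly. With the geometries unchanged, a better level, ωB97M-V/def2-TZVP, gives this step a gas-phase barrier of 28.6 kcal/mol.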